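What happens to the atoms in `C[C:4](C)([C:8](=O)O)[C:1](C)(N)[CH3:9]>>C[C:4](C)=[C:1](C)N.O=[C:8](O)[CH3:9]`, and how high is the barrier of this step?

Three bonds have to be made or broken here: C9-C8 forms, C4-C8 breaks, C1-C9 breaks. The bonds that change in this step: a carbon-carbon bond forms, two carbon-carbon bonds break and a carbon-carbon single bond becomes a double bond; the members of its class, steps that start from one molecule, drawn from two public data sets and recomputed here, share this pattern. Membership goes by the changing bonds and by which of them share an atom, not by what else the molecule bears; the largest member has 10 non-hydrogen atoms.

Let us go through the drawing patiently, beginning with the reactant, an open-chain amino acid. C1 carries the amino group, a methyl group and the methyl carbon C9, and its remaining bond goes to C4. C4 carries two methyl groups, and its other two bonds go to C1 and C8. C8 is the carbon of the carboxylic acid group, with a carbonyl oxygen and a hydroxyl group on it. C4 is therefore bonded to four carbon atoms, and C1 to three carbon atoms and the nitrogen. Neither C1 nor C4 bears a hydrogen atom. C8 and C9 are unconnected by any direct bond in the reactant: the path between them in the drawing runs through C4 and C1. Every atom is neutral as drawn, in the reactant and in both products, and the reacting atoms are all carbon atoms.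

One molecule gives two. In the enamine `C[C:4](C)=[C:1](C)N`, C4-C1 rises to a double bond, with two methyl groups on C4 and a methyl group and the amino group on C1. In acetic acid, `[CH3:9][C:8](=O)O`, the new bond C9-C8 puts a methyl group on the carboxylic acid carbon C8. At the saddle point, the reacting atoms C1, C4, C8 and C9 form a ring of four atoms.

B3LYP-D3(BJ)/def2-SVP for energies, geometries and harmonic frequencies alike, an ideal gas at 298.15 K and 1 atm; in this class one molecule passes through the saddle point, and barriers count from the minimum at the reactant end of the path. The Gibbs free energy of activation is the electronic barrier plus the changes in zero-point energy and thermal enthalpy, plus the entropy term, which is minus the temperature times the change in entropy. This step's barrier is 72.7 kcal/mol in electronic energy and 70.1 kcal/mol in free energy: a correction of -2.6 kcal/mol. Four in five of 406 counted steps of the class show a correction from -3.5 kcal/mol to -1.0 kcal/mol, median -2.1 kcal/mol; this step's correction lies inside that range. For a further step of the class: its electronic barrier less 2.1 kcal/mol, margin 1.4 kcal/mol: enough in at least four of five counted steps. Here: 72.7 kcal/mol less 2.1 kcal/mol leaves 70.6 kcal/mol, against 70.1 kcal/mol computed: 0.5 kcal/mol apart, inside the margin.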